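Let us look at what sits around the reacting atoms in `C/[N+:6]([CH2-:3])=[CH:1]/[C:5](C)=O.FC(F)C[C:4]#[CH:7]>>C[N:6]1[CH2:3][CH:7]=[C:4](CC(F)F)[C@H:1]1[C:5](C)=O`. On the left, N6 carries a methyl group and stands between the methylene end C3 and C1. C1 carries one hydrogen and the acetyl group, whose carbonyl carbon is C5. In the other molecule, C7 is the terminal carbon with its hydrogen. C4 is the internal carbon, and its chain runs through a methylene group to a difluoromethyl group. The step drawn here, read from left to right, is a 1,3-dipolar cycloaddition of an azomethine ylide to an alkyne. Two bonds form, C1-C4 and C3-C7. C4-C7 is drawn triple on the left and double on the right, and C1-N6 goes from double to single. The product `CC(=O)[C@@H]1C(CC(F)F)=CCN1C` holds a five-membered ring. We follow the transition state in which the acetyl carbonyl group is s-cis to the reacting C1-N6 double bond.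

What could we say before any calculation? The forecaster judged the alkyne a nearly unactivated partner. The forecaster reasoned that acyl stabilization should raise the barrier somewhat above that of a bare ylide. The forecaster thought the difluoromethyl group should have a small effect. The forecaster reasoned that two pi bonds are traded for two sigma bonds, so the reaction energy should be negative.

Now we need a common footing. The setting, unless another is named: electronic energy, ωB97M-V/def2-TZVP//B3LYP-D3(BJ)/def2-SVP, the gas phase, with a barrier measured from the separated molecules.

How high is the pass? The climb comes out as a 5.7 kcal/mol barrier at ωB97M-V/def2-TZVP//B3LYP-D3(BJ)/def2-SVP in the gas phase, in electronic energy, above the separated molecules. The blind forecast of 13.0 kcal/mol for the barrier in electronic energy above the separated molecules at ωB97M-V/def2-TZVP//B3LYP-D3(BJ)/def2-SVP in the gas phase proved 7.3 kcal/mol too high.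

Let us walk along the kinds of energy, one step at a time. Next on the board we write a 6.6 kcal/mol barrier at ωB97M-V/def2-TZVP//B3LYP-D3(BJ)/def2-SVP in the gas phase, in electronic energy with zero-point energy, above the separated molecules. Beside it goes a 6.3 kcal/mol barrier at ωB97M-V/def2-TZVP//B3LYP-D3(BJ)/def2-SVP in the gas phase, in enthalpy, above the separated molecules. Then we turn to free energy, where the calculation has a 19.1 kcal/mol barrier at ωB97M-V/def2-TZVP//B3LYP-D3(BJ)/def2-SVP in the gas phase, in free energy (harmonic, 1 atm), above the separated molecules.

The soft vibrations deserve a word. The treatment of low modes after Grimme gives each vibration an entropy between that of a harmonic oscillator and that of a free rotor, closer to the rotor the softer the vibration, and it keeps zero-point energy and enthalpy harmonic. With that treatment we write down a 20.0 kcal/mol barrier at ωB97M-V/def2-TZVP//B3LYP-D3(BJ)/def2-SVP in the gas phase, in free energy (low modes after Grimme, 1 atm), above the separated molecules.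

The standard state is the last entry in this column. Here we have a 17.2 kcal/mol barrier at ωB97M-V/def2-TZVP//B3LYP-D3(BJ)/def2-SVP in the gas phase, in free energy (harmonic, 1 M), above the separated molecules, and next to it an 18.1 kcal/mol barrier at ωB97M-V/def2-TZVP//B3LYP-D3(BJ)/def2-SVP in the gas phase, in free energy (low modes after Grimme, 1 M), above the separated molecules.

Where does the step lead? The path ends with a reaction energy of -64.3 kcal/mol at ωB97M-V/def2-TZVP//B3LYP-D3(BJ)/def2-SVP in the gas phase, in electronic energy, between the minima at the two ends of the path. The geometry method gives a reaction energy of -60.1 kcal/mol at B3LYP-D3(BJ)/def2-SVP in the gas phase, in electronic energy, between the minima at the two ends of the path. The calculation also has a reaction energy of -72.4 kcal/mol at ωB97M-V/def2-TZVP//B3LYP-D3(BJ)/def2-SVP in the gas phase, in electronic energy, between the separate, relaxed molecules of the two sides. The blind forecast of -58.0 kcal/mol for the reaction energy in electronic energy between the separate, relaxed molecules of the two sides at ωB97M-V/def2-TZVP//B3LYP-D3(BJ)/def2-SVP in the gas phase proved 14.4 kcal/mol too high.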